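What can be read off the drawings before any calculation is trusted? In `C/[N+:5]([CH2-:9])=[CH:6]\c1ccc(F)cc1` the nitrogen N5 bears a methyl group and stands between the methylene end C9 and the carbon C6, and C6 bears a 4-fluorophenyl group. In `CC(=O)/[CH:6]=[N+:5](\C)[CH2-:9]` the skeleton is the same, and C6 bears an acetyl group. The partner in both cases is propene, `C[CH:1]=[CH2:2]`, with a methyl group on C1 and hydrogen alone on C2. The step as drawn is `C/[N+:5]([CH2-:9])=[CH:6]\c1ccc(F)cc1.C[CH:1]=[CH2:2]>>C[N:5]1[CH2:9][CH2:2][C@H:1](C)[C@H:6]1c1ccc(F)cc1`. C6-C1 forms and C9-C2 forms in the same step. The product is a ring of five atoms, `C[C@H:1]1[CH2:2][CH2:9][N:5](C)[C@@H:6]1c1ccc(F)cc1`, with `CC(=O)[C@H:6]1[C@H:1](C)[CH2:2][CH2:9][N:5]1C` as its acetyl counterpart. The one change sits on C6, an atom that gains a bond. C9, at the other end of the dipole, carries hydrogens alone.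

What should that one group do? The forecaster reasoned that the 4-fluorophenyl group would leave the dipole's negative charge available to attack the alkene. It thought the acetyl group would spread that charge onto its oxygen and would settle the reactant. It argued that propene would offer no strong acceptor of its own, and it judged this settling of the reactant to be a pure penalty. The forecaster concluded that the 4-fluorophenyl member would have the lower barrier, and it also guessed how wide the gap would be.

The level is ωB97M-V/def2-TZVP//B3LYP-D3(BJ)/def2-SVP in the gas phase, the energies are given in electronic energy and a barrier is counted from the separated molecules, unless something else is named. On the order of the two members, the blind forecast that the 4-fluorophenyl member would have the lower barrier holds: the barrier in electronic energy above the separated molecules at ωB97M-V/def2-TZVP//B3LYP-D3(BJ)/def2-SVP in the gas phase for the 4-fluorophenyl member, -1.1 kcal/mol, is lower than that for the acetyl member, 4.6 kcal/mol. The blind forecast of 3.0 kcal/mol for the gap by which the 4-fluorophenyl member would lie below the other, both barriers taken in electronic energy above the separated molecules at ωB97M-V/def2-TZVP//B3LYP-D3(BJ)/def2-SVP in the gas phase, came out 2.7 kcal/mol too small. The barrier in electronic energy above the separated molecules at ωB97M-V/def2-TZVP//B3LYP-D3(BJ)/def2-SVP in the gas phase of the 4-fluorophenyl member lies 5.7 kcal/mol below that of the acetyl member.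

What has to be known next is the geometry of each transition state. The bond orders are of Wiberg's kind, in the IAO basis, at B3LYP-D3(BJ)/def2-SVP. The group stands on C6. The next bond to ask about is C6-C1. What is its length in each member? C6-C1 at the transition state of the 4-fluorophenyl member, 2.49 Å, is shorter than that bond at the transition state of the acetyl member, 2.53 Å. And at the other end of the dipole, where no group was changed? C9-C2 at the transition state of the 4-fluorophenyl member, 2.42 Å, is longer than that bond at the transition state of the acetyl member, 2.23 Å.

How do the two distances compare inside one member? C6-C1 at the transition state of the 4-fluorophenyl member, 2.49 Å, is longer than C9-C2, 2.42 Å, and C9-C2 and C6-C1 are about equally far along at the transition state of the 4-fluorophenyl member. The acetyl member has its own pair: C6-C1 at the transition state of the acetyl member, 2.53 Å, is longer than C9-C2, 2.23 Å.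

Lengths are one measure and bond orders another. How far have the forming bonds come? The mean share of their change in bond order that the two forming bonds have made at the transition state of the acetyl member, 29%, is larger than that at the transition state of the 4-fluorophenyl member, 22%. Is that an early point of the path or a late one? The transition state is early in both members. How evenly do the two bonds change? The synchronicity at the transition state of the acetyl member, 0.80, is smaller than that at the transition state of the 4-fluorophenyl member, 0.89. Where does the step end? The reaction energy in electronic energy between the separate, relaxed molecules of the two sides at ωB97M-V/def2-TZVP//B3LYP-D3(BJ)/def2-SVP in the gas phase for the acetyl member, -61.2 kcal/mol, is higher than that for the 4-fluorophenyl member, -76.5 kcal/mol. Does the order of the barriers hang on the method? The barrier in electronic energy above the separated molecules at B3LYP-D3(BJ)/def2-SVP in the gas phase for the acetyl member, 0.9 kcal/mol, is higher than that for the 4-fluorophenyl member, -3.4 kcal/mol.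

Does the barrier go along with the C9-C2 distance at the transition state?

In this pair the lower barrier in electronic energy above the separated molecules at ωB97M-V/def2-TZVP//B3LYP-D3(BJ)/def2-SVP in the gas phase goes with the longer C9-C2 distance at the transition state.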